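`Cc1ccc(/[N:6]=[CH:5]/[CH:2]=[N+:1]=[N-:3])cc1`

The para-tolyl group sits on the imine nitrogen N6 at one end of an open chain, and the diazo group stands on C2, next to the imine carbon C5: `Cc1ccc(/[N:6]=[CH:5]/[CH:2]=[N+:1]=[N-:3])cc1>>Cc1ccc(-[n:6]2[cH:5][cH:2][n:1][n:3]2)cc1`. The step drawn here, read from left to right, is a ring closure of an alpha-diazoimine to a 1,2,3-triazole. The reactant is one open-chain molecule. Its imine bond N6-C5 is drawn as a double bond, and C5-C2 as a single bond. C5 and C2 each carry one hydrogen. At the far end of the chain, the diazo group has a formal positive charge on N1 and a formal negative charge on the terminal nitrogen N3, which carries no substituent. The product is one molecule, a neutral triazole with a five-membered ring. The new bond on the product side is N6-N3, and it joins the two ends of the chain. No pair of atoms bonded in the reactant is parted in the product. Written with alternating single and double bonds, the product shows three changes of bond type: C5-C2 rises to a double bond, and N6-C5 and C2-N1 each drop to a single bond. The formal charges on N1 and N3 are gone on the product side. Both reaction energies are differences between the minima at the two ends of the path, product side less reactant side; the class is one in which one molecule becomes another; everything here is at B3LYP-D3(BJ)/def2-SVP in the gas phase, the geometries and harmonic frequencies too. This step has an electronic reaction energy of -18.8 kcal/mol; with zero-point energy it stands at -16.5 kcal/mol: a correction of +2.3 kcal/mol. Every vibration keeps some energy even at absolute zero, its zero-point energy; the number of molecules stays the same, so no free motion is traded for vibration: the correction comes from vibrations that have grown stiffer or softer. Over 550 computed steps of every class in which one molecule becomes another (up to 23 non-hydrogen atoms), the median of the corrections is +0.3 kcal/mol and four in five fall between -1.0 kcal/mol and +2.1 kcal/mol; for a step whose class is not counted, that gives: the electronic reaction energy as it stands, margin 1.8 kcal/mol. Narrowed to this class (38 counted steps) the median correction is +2.0 kcal/mol and four in five fall between +2.0 kcal/mol and +2.2 kcal/mol; this step lies over that range. The class's rule gives a further step's reaction energy with zero-point energy as its electronic reaction energy plus 2.0 kcal/mol, give or take 0.2 kcal/mol, that range's farthest reach from its median; a margin here is on the correction alone, not on the reaction energy's own accuracy. Worked on this step, the rule by the count of molecules keeps -18.8 kcal/mol; computed: -16.5 kcal/mol; 2.3 kcal/mol apart, outside the count's margin of 1.8 kcal/mol. By the class's median, -18.8 kcal/mol plus 2.0 kcal/mol, the estimate for this step is -16.8 kcal/mol: a gap of 0.3 kcal/mol to the computed -16.5 kcal/mol, outside the class's margin of 0.2 kcal/mol; on this step the class's rule is the closer of the two.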